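Start with what can be checked: what sits on the reacting atoms? In `C/[N:5]=[CH:4]/C`, N5 carries a methyl group and is double-bonded to C4, which carries a methyl group and a hydrogen. In `C/[N:3]=[CH:8]/O`, N3 carries a methyl group and is double-bonded to C8, which carries a hydroxy group and a hydrogen. The ring drawn in `C[N:3]1[CH:8](O)[N:5](C)[CH:4]1C` has four atoms: N3, C8, N5 and C4. C8-N5 and N3-C4 are the new bonds; C8-N3 drops to a single bond, and so does C4-N5.

From these groups the forecaster reasoned that the oxygen lone pair at C8 would make N3 a good nucleophile and C8 a poor electrophile. It reasoned that C4 would be the electrophilic site of the other molecule. N3 should attack C4, and N5 should then swing onto C8 to close the ring. The forecaster concluded that N3-C4 would change before C8-N5. It pictured one saddle with a distinct second phase behind it, a path in two stages. It judged the transition state to be central, since the first new bond would be ahead of the second. Two imines would be weak partners and charge separation should be costly, and the forecaster guessed a barrier from that.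

Now the calculation. Unless something else is named, an energy here is an electronic energy at B3LYP-D3(BJ)/def2-SVP in the gas phase, and a barrier is counted from the complex of the two partners. The bond orders are of Wiberg's kind, in the IAO basis and the charges are IAO charges.

How far apart do C8 and N5 stand, and N3 and C4? 27% into the stretch of the path in which the bonds change, the electronic energy at B3LYP-D3(BJ)/def2-SVP in the gas phase stands at 58.0 kcal/mol above the complex of the two partners; C8-N5 is 2.06 Å long (bond order 0.21), N3-C4 is 2.04 Å long (0.20).

Where does the transition state lie? The transition state lies at 38% of the stretch of the path in which the bonds change. On its position, the blind forecast that the transition state would be central does not hold: judged by how far the bond changes have come, the transition state is early.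

How high is that saddle? The calculation finds a barrier in electronic energy above the complex of the two partners at B3LYP-D3(BJ)/def2-SVP in the gas phase that comes to 61.9 kcal/mol. Beside it stands a barrier in electronic energy above the complex of the two partners at ωB97M-V/def2-TZVP//B3LYP-D3(BJ)/def2-SVP in the gas phase that comes to 62.4 kcal/mol. As to the height, the blind forecast of 38.0 kcal/mol for the barrier in electronic energy above the complex of the two partners at B3LYP-D3(BJ)/def2-SVP in the gas phase lies 23.9 kcal/mol under the calculated value.

Does N3-C4 move ahead of C8-N5? The blind forecast that N3-C4 would change before C8-N5 along the path stays open: the calculation does not settle it. At the saddle itself, at the transition state, N3-C4 and C8-N5 are about equally far along.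

How many stages does the path have? The blind forecast that the path would run in two stages does not hold: the path runs in one stage.

What do C8-N5 and N3-C4 look like further on? 93% into the stretch of the path in which the bonds change, the electronic energy at B3LYP-D3(BJ)/def2-SVP in the gas phase stands at 24.1 kcal/mol above the complex of the two partners; C8-N5 is 1.60 Å long (bond order 0.88), N3-C4 is 1.58 Å long (0.92). The point at 93% of that stretch is not the path's end: its energy stands 25.8 kcal/mol above the minimum at the product end of the path. The step has a reaction energy of -1.7 kcal/mol in electronic energy between the minima at the two ends of the path at B3LYP-D3(BJ)/def2-SVP in the gas phase.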